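Which bonds have to be made and broken here? Read them off the drawing: `C1C[N+:3]([O-:6])=[CH:5]C1.CC[C:1](C(F)F)=[O:8]>>CC[C@@:1]1(C(F)F)[O:6][N:3]2CCC[C@@H:5]2[O:8]1`. The step drawn here, read from left to right, is a 1,3-dipolar cycloaddition of a nitrone to a carbonyl group.

You make two new bonds, C5-O8 and O6-C1. And what is gone on the product side? No bond breaks outright: C5-N3 drops to a single bond, and O8-C1 drops to a single bond. What are the two molecules on the left? One is `[O-:6][N+:3]1=[CH:5]CCC1`, a cyclic nitrone whose ring has five members. In that nitrone, N3 carries the formal positive charge and O6 the formal negative charge, while C5 is the ring carbon double-bonded to N3, with one hydrogen on it and a methylene group as its other neighbour. The partner, `CC[C:1](=[O:8])C(F)F`, is a ketone: C1 is its carbonyl carbon, double-bonded to O8, and it bears an ethyl group and a difluoromethyl group. And on the right? The product, `CC[C@:1]1(C(F)F)[O:8][C@H:5]2CCC[N:3]2[O:6]1`, carries no formal charges and has two five-membered rings sharing one bond. The new ring runs C1, O6, N3, C5, O8 and back to C1. Now C1 holds O6, O8 and its two groups, and C5 holds O8, N3, its hydrogen and the methylene group; the drawing gives each of these two carbons a defined configuration.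

Electronic energies in the gas phase are used throughout; the geometries come from B3LYP-D3(BJ)/def2-SVP and stay the same at both levels; a reaction energy is the difference between the separate, relaxed molecules of the two sides. This step's reaction energy is -19.6 kcal/mol at B3LYP-D3(BJ)/def2-SVP and -11.8 kcal/mol at B3LYP-D3(BJ)/def2-TZVP: a shift of +7.8 kcal/mol. Within the class, over 36 counted steps, the median shift is +7.9 kcal/mol and eight of ten fall between +5.9 kcal/mol and +9.0 kcal/mol; this step, one of those counted, lies inside that span. For a further step of this class, the reaction energy at B3LYP-D3(BJ)/def2-TZVP is estimated as the one at B3LYP-D3(BJ)/def2-SVP plus 7.9 kcal/mol, give or take 2.0 kcal/mol, as far as that span reaches from the median; the margin is on the shift between the two levels alone, not on how accurate either level is. On this step: -19.6 kcal/mol plus 7.9 kcal/mol gives -11.7 kcal/mol, where B3LYP-D3(BJ)/def2-TZVP gives -11.8 kcal/mol, 0.1 kcal/mol away, inside the margin. For steps of this kind the more reliable ωB97M-V/def2-TZVP puts the reaction energy about 12 kcal/mol lower than B3LYP-D3(BJ)/def2-TZVP does, which would make it about -24 kcal/mol for this step.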